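How close can somebody get to the barrier and the transition state of this reaction from the structures alone?

Start with what the forecaster could see: the structures of both molecules and of the product, the bonds that change, the level, the medium and the question asked. It could see no energy, no distance and no charge from the calculation. So let us stand where it stood and look at the drawing. The reaction as drawn is `COC(=O)[C:4](C)=[N+:3]=[N-:7].CCCC[C:6]#[CH:5]>>CCCC[C:6]1=[CH:5][C@@:4](C)(C(=O)OC)[N:3]=[N:7]1`.

Read it atom by atom. C4 carries a methyl group and an ester group, and it stands at one end of the chain C4, N3, N7. C6 carries the butyl chain, and C5 is the terminal carbon of the triple bond, with its hydrogen. Two bonds form, C4-C5 and N7-C6, so the atoms C4, N3, N7, C6 and C5 close a ring of five atoms. C4 ends up as a ring carbon that holds both the methyl group and the ester group.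

The step drawn here, read from left to right, is a 1,3-dipolar cycloaddition of a diazo compound to an alkyne. Partner A is `COC(=O)[C:4](C)=[N+:3]=[N-:7]`, which bears N3, C4 and N7, and partner B is `[CH:5]#[C:6]CCCC`, which bears C5 and C6.

Now for the reasoning that went with the drawing. The forecaster reasoned that the ester group on C4 would stabilise partner A and raise the barrier somewhat. It judged that neither partner was strongly activated. It reasoned from these two points to a figure for the barrier above the complex of the two partners.

The forecaster thought that C4 was the more nucleophilic end of partner A, and that C5 was the more accessible carbon of partner B. It expected C4-C5 to be further along at the transition state than N7-C6, and it guessed a length for each, with N7-C6 noticeably the longer. It reasoned that both distances would stay far above their final values. It expected a strongly exothermic ring closure that forms two strong new bonds. The forecaster concluded that the transition state should be early.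

Now let us turn to the calculation on the same molecules. Energies need a convention before anything else. The setting, unless another is named: electronic energy with zero-point energy, ωB97M-V/def2-TZVP//B3LYP-D3(BJ)/def2-SVP, the gas phase, with a barrier measured from the complex of the two partners. A first figure for the climb is a barrier of 13.1 kcal/mol at B3LYP-D3(BJ)/def2-SVP in the gas phase, in electronic energy, above the separated molecules. In the setting just named, the calculation has a barrier of 23.3 kcal/mol at ωB97M-V/def2-TZVP//B3LYP-D3(BJ)/def2-SVP in the gas phase, in electronic energy with zero-point energy, above the complex of the two partners. The blind forecast of 20.0 kcal/mol for the barrier in electronic energy with zero-point energy above the complex of the two partners at ωB97M-V/def2-TZVP//B3LYP-D3(BJ)/def2-SVP in the gas phase proved 3.3 kcal/mol too low.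

What does the climb cost each molecule at the saddle point? The electronic distortion energy of partner B at B3LYP-D3(BJ)/def2-SVP in the gas phase, 10.0 kcal/mol, is smaller than that of partner A, 20.7 kcal/mol. Against those costs stands an electronic interaction energy of -17.7 kcal/mol between the two distorted partners at the transition state at B3LYP-D3(BJ)/def2-SVP in the gas phase. On the orbital side, the gap from the HOMO of partner A to the LUMO of partner B at B3LYP-D3(BJ)/def2-SVP, 7.4 eV, is larger than the gap from the HOMO of partner B to the LUMO of partner A at B3LYP-D3(BJ)/def2-SVP, 5.5 eV. For the whole step the calculation has a reaction energy of -40.6 kcal/mol at ωB97M-V/def2-TZVP//B3LYP-D3(BJ)/def2-SVP in the gas phase, in electronic energy with zero-point energy, between the minima at the two ends of the path. The path has a single stage.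

Geometry comes next, so take the saddle point itself. Its optimised structure has a C4-C5 distance of 2.20 Å at the transition state. The forecast of 2.25 Å for C4-C5 proved 0.05 Å too long, which counts as a hit. At the nitrogen end, the same structure has an N7-C6 distance of 2.28 Å. The forecast of 2.50 Å for N7-C6 proved 0.22 Å too long. The finished ring has a C4-C5 distance of 1.50 Å at the product end of the path and an N7-C6 distance of 1.44 Å.

For the last question a definition comes first: by bond order is meant the Wiberg bond order in the IAO basis, by charge the IAO charge, at B3LYP-D3(BJ)/def2-SVP. The bond order of C4-C5 at the transition state, 0.31, and that of N7-C6, 0.27, are about the same. Within the partners the saddle point has a C4-N3 bond order of 1.23 at the transition state, a C5-C6 bond order of 2.52 and an N3-N7 bond order of 2.28. C4-C5 has made 31% of its change in bond order, and N7-C6 has made 26% of its change in bond order. The two forming bonds have made 28% of their change in bond order on average. The same structure has a synchronicity of 0.91 at the transition state. The blind forecast that the transition state would be early holds: the transition state is early.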